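I begin with the drawn structures: `COc1ccc([C@H]2[C@@H]([OH:5])C(=O)N2c2cc(OC)c(OC)c(OC)c2)cc1O.Cn1cc[n+:9]([C:4](C)=O)c1.CC(C)C(=O)[O-:6]>>COc1ccc([C@H]2[C@@H]([O:5][C:4](C)=O)C(=O)N2c2cc(OC)c(OC)c(OC)c2)cc1O.CC(C)C(=O)[OH:6].Cn1cc[n:9]c1`. As drawn, the step is an acyl transfer from an acyl imidazolium ion to an alcohol, with a carboxylate taking the proton.

I read the substrate. It has a four-membered lactam ring. One ring carbon carries a hydroxyl group, and that group is O5 with H5. The ring nitrogen carries a trimethoxyphenyl ring. Now the acetyl methylimidazolium. Its acetyl carbon is C4, bonded to N9, and the ring bears a formal positive charge. The isobutyrate bears its negative charge on O6. That fixes the atoms I need. O5-C4 forms and H5-O6 forms. C4-N9 breaks and O5-H5 breaks.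

I set down the forecast before any number. The forecaster saw the drawings, the bonds that change, the method and what was asked, but no number. The forecaster pictured the reactants as a tight ion pair. It reasoned that part of that binding would have to be given up. The forecaster argued that charge neutralisation would be a strong driving force. The proton shift should be nearly free. The main costs should be reorganising the ion pair and pyramidalising C4. The forecaster judged that the lactam carbonyl would make O5 a somewhat weaker nucleophile. The forecaster inferred a figure for the barrier from those costs.

Then the geometry. The forecaster reasoned that an excellent acyl donor would give a fairly early to middle transition state for the carbon-oxygen bond. It expected O5-C4 to be long beside a normal single bond. The forecaster argued that attack would need alkoxide character, and that this would need substantial proton transfer. H5 was expected to lie near the centre between O5 and O6, slightly past it.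

Now the calculation. Behind both energies and geometries stands OrbMol v2 (a neural network potential). The potential imitates ωB97M-V with def2-TZVPD. The electronic energies were corrected by a small network taught on like steps at the potential's target DFT level. The scale is gas-phase electronic energy, from the path's first minimum; in that minimum the molecules lie together as a single complex.

I take the energy of the whole step. This step carries a -13.4 kcal/mol reaction energy between the two end minima, the products staying together as one complex.

Next I ask how high the barrier is. The calculation gives a 7.3 kcal/mol barrier. The blind forecast of 12.0 kcal/mol for the barrier ended up 4.7 kcal/mol too high. The start is one located arrangement of the partners, in one conformer, which need not be the lowest.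

I move to the carbon-oxygen bond that forms. The optimised structures have O5-C4 measuring 1.37 Å at the end of the path and O5-C4 measuring 2.01 Å at the saddle point. The forecast of 1.75 Å for O5-C4 ended up 0.26 Å too short.

I need a measure of bond strength too. The bond orders are of Wiberg's kind, computed with GFN2-xTB. The saddle point carries O5-C4 with a bond order of 0.30 at the saddle, beside C4-N9 with a bond order of 0.82.

I check the leaving nitrogen. Its bond to the acetyl carbon comes out with C4-N9 of length 1.45 Å at the reactant end and C4-N9 measuring 1.51 Å at the saddle point.

The proton remains. I look at the receiving oxygen. Here the computed values are H5-O6 measuring 1.07 Å at the saddle and H5-O6 measuring 0.98 Å at the product end. The same oxygen has H5-O6 with a bond order of 0.64 in the transition state.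

I finish with the oxygen that gives the proton up. Its bond has O5-H5 with a bond order of 0.20. The geometries set O5-H5 measuring 1.02 Å in the path's first minimum beside O5-H5 at 1.41 Å at the saddle. The guess of 1.20 Å for O5-H5 was 0.21 Å too short. Electronic energies hold no zero-point energy, and a hydrogen moves in this step. The path ends with the imidazole off the carbon, and a shallow adduct in between cannot be ruled out at the reference level.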